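`CC[C:9](C(=[OH+])/[CH:7]=[CH:3]/Cl)=[CH2:2]`

Which bonds have to be made and broken among C2, C3, C7 and C9 in `CC[C:9](C(=[OH+])/[CH:7]=[CH:3]/Cl)=[CH2:2]>>CC[C+:9]1C(O)=[CH:7][C@H:3](Cl)[CH2:2]1`?

As drawn, from left to right, this step is a Nazarov cyclisation.

C2-C3 is the one new bond. C2-C9 drops to a single bond, and C7-C3 drops to a single bond; the atoms of these two pairs stay bonded to each other.

What is the reactant? The cation `C=C(CC)C(=[OH+])/C=C/Cl` is a protonated ketone. Its central carbon carries no label. That carbon is doubly bonded to an oxygen bearing one hydrogen and the formal positive charge, and it links two alkene arms.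

What sits on the first arm? C9 is bonded to the central carbon and bears an ethyl group. Its double bond runs to C2, a terminal methylene end with two hydrogens.

And on the second arm? C7 is bonded to the central carbon and bears one hydrogen. Its double bond runs to C3, which bears one hydrogen and one chlorine. As drawn, the chlorine and the central carbon lie trans across C7-C3.

Which atoms meet? C2 and C3 are the two ends of a chain of five carbons: C2, C9, the central carbon, C7 and C3. Joining them closes a ring.

What is new in the product? The structure `CC[C+:9]1[CH2:2][C@@H:3](Cl)[CH:7]=C1O` holds a five-membered carbon ring. C3 is now a stereocentre bearing chlorine and hydrogen, C9 bears the ethyl group and the formal positive charge, and the oxygen is a neutral hydroxyl group on a carbon double-bonded to C7.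

Counted from the reactant at its lowest located minimum: electronic energies, gas phase, geometries from B3LYP-D3(BJ)/def2-SVP throughout. This step's barrier reads 18.1 kcal/mol at B3LYP-D3(BJ)/def2-SVP and 17.8 kcal/mol at B3LYP-D3(BJ)/def2-TZVP, a move by -0.3 kcal/mol. Among the 130 steps of its class computed alike the median move is -0.4 kcal/mol; between -1.5 kcal/mol and +0.2 kcal/mol lie eight of ten: this step lies inside that span. The class's median move, -0.4 kcal/mol, is small: what counts on a next step of this class computed alike is the allowance: the barrier at B3LYP-D3(BJ)/def2-SVP with the median added came within 1.1 kcal/mol of the barrier at B3LYP-D3(BJ)/def2-TZVP in eight of ten or more of these steps. This step's own sum, 17.7 kcal/mol, misses its barrier at B3LYP-D3(BJ)/def2-TZVP by 0.1 kcal/mol: within the allowance; with nothing added the two barriers lie 0.3 kcal/mol apart; this step is itself among the 130 steps counted.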